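`N[NH:9][C:6](=O)C[NH:8][CH:3]=O`

Four bonds have to change before anything can be said about cost. N9-C3 forms and N8-C6 forms; N8-C3 breaks and N9-C6 breaks. The starting molecule is `N[NH:9][C:6](=O)C[NH:8][CH:3]=O`. In it N8 carries the formyl carbon C3, and N9, the inner nitrogen of the hydrazide group, sits on the carbonyl carbon C6. The two nitrogens trade their carbonyl partners. N8 is already joined to C6 through one methylene carbon, so the new N8-C6 bond closes a ring of three atoms, `O=[C:6]1C[NH:8]1`. The formyl group leaves on N9 as `N[NH:9][CH:3]=O`. At the saddle point the reacting atoms N9, C3, N8 and C6 form a ring of four atoms.

What must be fixed before a barrier means anything? From where it is counted, in which kind of energy, and on whose structures. The convention is this: barriers are counted from the minimum at the reactant end of the path; unless something else is named they are given in electronic energy, in the gas phase, at B3LYP-D3(BJ)/def2-SVP.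

How high is the climb at the level that found the structures? The computed answer is a 77.3 kcal/mol barrier in electronic energy above the minimum at the reactant end of the path at B3LYP-D3(BJ)/def2-SVP in the gas phase. And where does the path end? The two products lie at a 40.6 kcal/mol reaction energy in electronic energy between the minima at the two ends of the path at B3LYP-D3(BJ)/def2-SVP in the gas phase.

A sceptic then asks how firmly these numbers are tied to that one level. Take the neighbouring level by name to begin with. A single point on the same structures yields a 79.4 kcal/mol barrier in electronic energy above the minimum at the reactant end of the path at B3LYP/def2-SVP//B3LYP-D3(BJ)/def2-SVP in the gas phase. Set against the starting value, in electronic energy in the gas phase, the change from B3LYP-D3(BJ)/def2-SVP to B3LYP/def2-SVP//B3LYP-D3(BJ)/def2-SVP raises the barrier, counted from the minimum at the reactant end of the path, by 2.1 kcal/mol. For the end of the path this level has a 39.8 kcal/mol reaction energy in electronic energy between the minima at the two ends of the path at B3LYP/def2-SVP//B3LYP-D3(BJ)/def2-SVP in the gas phase.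

What does the third level say of the same saddle point? Its single points return a 76.5 kcal/mol barrier in electronic energy above the minimum at the reactant end of the path at ωB97M-V/def2-TZVP//B3LYP-D3(BJ)/def2-SVP in the gas phase. The products come out at a 41.5 kcal/mol reaction energy in electronic energy between the minima at the two ends of the path at ωB97M-V/def2-TZVP//B3LYP-D3(BJ)/def2-SVP in the gas phase. How does that barrier stand against the one from the geometry's own level? Here in electronic energy in the gas phase, the change from B3LYP-D3(BJ)/def2-SVP to ωB97M-V/def2-TZVP//B3LYP-D3(BJ)/def2-SVP moves the barrier, counted from the minimum at the reactant end of the path, by 0.8 kcal/mol, which counts as about the same.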